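Start with the drawing: `C=C[N:7]=[N+:8]=[N-:5].CO/[CH:6]=[CH:9]/C>>C=C[N:7]1[N:8]=[N:5][C@@H:6](OC)[C@@H:9]1C`. On the azide, N7 carries a vinyl group and sits next to the central N8, which has the formal plus charge; N5 is the terminal nitrogen and has the formal minus charge. On the alkene, C6 carries a methoxy group and a hydrogen, while C9 carries a methyl group and a hydrogen.

The step drawn here, read from left to right, is a 1,3-dipolar cycloaddition of an azide to an alkene.

Two bonds form: N7-C9 and N5-C6. N7-N8 drops to a single bond, and C9-C6 drops to a single bond. The vinyl group stays on N7, the methoxy group stays on C6 and the methyl group stays on C9. The product as drawn has a ring of five atoms, N7, N8, N5, C6 and C9, and carries no formal charges.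

At the saddle point, the reacting atoms form a ring of five atoms. That saddle point and the minima on both sides were optimised at B3LYP-D3(BJ)/def2-SVP in gas phase; the other two levels are single points on those same geometries. Open for this one saddle point: how high does it stand above the separated molecules, and how much does that number differ at each of the other levels? What does the reaction energy come to at each of them?

Convention for these notes: what follows is electronic energy at B3LYP-D3(BJ)/def2-SVP in the gas phase, with each barrier counted from the separated molecules, wherever nothing else is named.

Start with the level that shares the basis set of the geometry's own level: set against B3LYP-D3(BJ)/def2-SVP, B3LYP/def2-SVP//B3LYP-D3(BJ)/def2-SVP raises the barrier, counted from the separated molecules, by 6.3 kcal/mol; both barriers are in electronic energy in the gas phase. Now the level with the other basis set: set against B3LYP-D3(BJ)/def2-SVP, B3LYP/6-31G(d)//B3LYP-D3(BJ)/def2-SVP raises the barrier, counted from the separated molecules, by 4.9 kcal/mol (this shift includes the effect of dropping the dispersion correction); both barriers are in electronic energy in the gas phase.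

Now the barriers themselves, in that same order. For the structures as optimised, the calculation gives a barrier of 16.6 kcal/mol above the separated molecules, in electronic energy at B3LYP-D3(BJ)/def2-SVP in the gas phase. Next in line stands a barrier of 22.9 kcal/mol above the separated molecules, in electronic energy at B3LYP/def2-SVP//B3LYP-D3(BJ)/def2-SVP in the gas phase. The third computed value is a barrier of 21.5 kcal/mol above the separated molecules, in electronic energy at B3LYP/6-31G(d)//B3LYP-D3(BJ)/def2-SVP in the gas phase.

Now the product side, with the levels in the same order again. The step comes out with a -29.5 kcal/mol reaction energy between the separate, relaxed molecules of the two sides, in electronic energy at B3LYP-D3(BJ)/def2-SVP in the gas phase. Next in line stands a -23.3 kcal/mol reaction energy between the separate, relaxed molecules of the two sides, in electronic energy at B3LYP/def2-SVP//B3LYP-D3(BJ)/def2-SVP in the gas phase. The third computed value is a -25.1 kcal/mol reaction energy between the separate, relaxed molecules of the two sides, in electronic energy at B3LYP/6-31G(d)//B3LYP-D3(BJ)/def2-SVP in the gas phase.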